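Two bonds have to be made in `[N-:9]=[N+:7]=[O:2].C1CC[C:4](C2CC2)=[CH:3]C1>>C1CC[C@:4]2(C3CC3)[N:9]=[N:7][O:2][C@@H:3]2C1`: O2-C3 and N9-C4. No bond is drawn as lost altogether. O2-N7 drops to a single bond, and C3-C4 drops to a single bond too. Reading the labels, O2 is the oxygen end of `[N-:9]=[N+:7]=[O:2]`, N9 is its terminal nitrogen, and N7 stands between them. In `[CH:3]1=[C:4](C2CC2)CCCC1`, the double bond C3-C4 lies in a six-membered ring; C4 carries the cyclopropyl group and C3 carries a hydrogen. In the product, O2 is bonded to C3 and N9 to C4, and the chain of N9, N7 and O2 stays intact between the two carbons.

The step drawn here, read from left to right, is a 1,3-dipolar cycloaddition of nitrous oxide to an alkene.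

The saddle point of this step and the minima on both sides were optimised at B3LYP-D3(BJ)/def2-SVP in the gas phase. At the saddle point, the reacting atoms form a ring of five atoms. How high does that saddle point lie above the separated molecules, and how much does the number change with the level at which its energy is evaluated? What follows is electronic energy at B3LYP-D3(BJ)/def2-SVP in the gas phase, with each barrier counted from the separated molecules, wherever nothing else is named.

Two further levels enter as single points on the optimised structures. Both shifts start from the geometry's own level. Going from B3LYP-D3(BJ)/def2-SVP to M06-2X/6-31G(d)//B3LYP-D3(BJ)/def2-SVP, in electronic energy in the gas phase, raises the barrier, counted from the separated molecules, by 3.2 kcal/mol. For the remaining single point, going from B3LYP-D3(BJ)/def2-SVP to PBE0-D3(BJ)/def2-SVP//B3LYP-D3(BJ)/def2-SVP, in electronic energy in the gas phase, moves the barrier, counted from the separated molecules, by 0.8 kcal/mol: the two values count as about the same. For the step that makes O2-C3 and N9-C4, level after level on the same structures (the saddle point and the minima on both sides, from B3LYP-D3(BJ)/def2-SVP), the barrier in electronic energy above the separated molecules in the gas phase reads 24.3 kcal/mol at B3LYP-D3(BJ)/def2-SVP, 27.5 kcal/mol at M06-2X/6-31G(d) and 25.1 kcal/mol at PBE0-D3(BJ)/def2-SVP.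

What remains is the energy of the whole step, from the reactants to the product in which O2-C3 and N9-C4 are in place. The geometry's own level assigns the step a reaction energy of -8.3 kcal/mol at B3LYP-D3(BJ)/def2-SVP in the gas phase, in electronic energy, between the separate, relaxed molecules of the two sides. The single points, in the same order, assign it a reaction energy of -18.5 kcal/mol at M06-2X/6-31G(d)//B3LYP-D3(BJ)/def2-SVP in the gas phase, in electronic energy, between the separate, relaxed molecules of the two sides and a reaction energy of -12.8 kcal/mol at PBE0-D3(BJ)/def2-SVP//B3LYP-D3(BJ)/def2-SVP in the gas phase, in electronic energy, between the separate, relaxed molecules of the two sides. Outside that comparison, ωB97M-V/def2-TZVP, which benchmarks usually find more accurate, gives this step a barrier of 29.8 kcal/mol and a reaction energy of -13.5 kcal/mol on the same geometries.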